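`C/[C:7](N)=[C:1](/O)[C:3](O)=[O:6]`

The bonds to be made and changed are C7-O6, C1-C7, C3-C1 and C3-O6: `C/[C:7](N)=[C:1](/O)[C:3](O)=[O:6]>>C[C:7]1(N)[O:6][C:3](O)=[C:1]1O`. A class here gathers steps in which the same bonds change; in this step a carbon-oxygen bond forms, a carbon-carbon single bond becomes a double bond, a carbon-carbon double bond becomes a single bond and a carbon-oxygen double bond becomes a single bond; its fellow members are steps that start from one molecule, from a public data set, recomputed here. In the steps of one class the same bonds change and the same ones share an atom; the members have at most 9 non-hydrogen atoms.

What is the starting molecule? It is an open-chain carboxylic acid of four carbons, with a carbon-carbon double bond between C7 and C1.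

What sits at the reacting atoms? C7 bears a methyl group and an amino group. C1 bears a hydroxyl group and is joined to C3, the carboxyl carbon. C3 bears a hydroxyl group of its own and the carbonyl oxygen O6, and O6 is bonded to C3 alone.

Which bonds change, and how? C7-O6 forms between the carbonyl oxygen and the carbon that bears the amino group. C1-C7 drops to a single bond, C3-C1 rises to a double bond, and C3-O6 drops to a single bond.

What shape does the saddle point take? There the reacting atoms C7, C1, C3 and O6 form a ring of four atoms.

What is new in the product? It is a four-membered ring with one oxygen as a ring member. C7 is now a saturated ring carbon that bears the methyl and amino groups, O6 is an ether oxygen between C3 and C7, and C1 and C3 are the doubly bonded ring carbons, each with a hydroxyl group.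

Counted from the minimum at the reactant end of the path: electronic energies, gas phase, geometries from B3LYP-D3(BJ)/def2-SVP throughout.

This step's barrier is 53.1 kcal/mol at M06-2X/def2-TZVP and 50.5 kcal/mol at ωB97M-V/def2-TZVP: it moves by -2.6 kcal/mol. Of its class 123 steps are computed alike: for them that move has a median of -2.5 kcal/mol, and eight of ten lie between -3.0 kcal/mol and -2.0 kcal/mol: this step lies inside that span. Take the barrier at M06-2X/def2-TZVP of a next step computed alike and add the median of its class; the barrier at ωB97M-V/def2-TZVP should lie within 0.5 kcal/mol of that: in the class itself that held for eight of ten or more of the steps. 2.6 kcal/mol is this step's miss with nothing added, 0.1 kcal/mol its miss with the median added (53.1 kcal/mol gives 50.6 kcal/mol, against 50.5 kcal/mol at ωB97M-V/def2-TZVP); the second is within the allowance. This step belongs to the 123 steps counted.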